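Student: What does the transition state of this allyl aryl ether rearrangement look like, and how high does it stand?

The forecaster thought at once of a sigmatropic shift in an allyl aryl ether. Here is the whole change as drawn: `C/[CH:9]=[CH:12]/[CH2:11][O:8][c:13]1[cH:6][cH:7][c:1](C(F)F)[cH:2][cH:10]1>>C[C@H:9]([CH:12]=[CH2:11])[C@H:6]1[C:13](=[O:8])[CH:10]=[CH:2][C:1](C(F)F)=[CH:7]1`. The chain runs from O8 through C11 and C12 to C9, and C9 carries a methyl group. O8 sits on the ring carbon C13, and C6 is the ring carbon next to C13. In the step C6-C9 forms and O8-C11 breaks. C13-O8 rises to a double bond, C11-C12 rises to a double bond, and C12-C9 drops to a single bond. In the product, C6 is a saturated carbon that bears the branched allyl group, and the difluoromethyl group still stands on C1.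

Now the reasoning from the structures alone. The forecaster reasoned that the ring gives up its delocalization in this step. It reasoned that this loss should be paid before the new carbon-carbon bond has any strength, so the saddle point was expected to come late. The forecaster mistakenly judged the ether's carbon-oxygen bond to be strong, though this allylic bond is in fact weak for an ether, and it thought that the ring would steady the charge gathering on oxygen. The breaking bond was therefore expected to be stretched yet still in place, while the forming contact should remain the longer of the two. For the height, the forecaster argued that the methyl-bearing end of the chain and the loss of ring delocalization would both add to the cost. It thought that the difluoromethyl group would add a further increment.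

Let us go through what the calculation has, starting with the geometry. The saddle point is a chair, and its vibrational analysis has a single imaginary frequency of 332i cm-1. For the forming bond, the optimised structure has a C6-C9 distance of 2.23 Å at the transition state. On that contact, the forecast of 2.25 Å for C6-C9 was 0.02 Å too long, which counts as a hit. The ether bond begins with an O8-C11 distance of 1.42 Å at the reactant end of the path. At the top of the path one finds an O8-C11 distance of 2.23 Å at the transition state. The forecast of 2.00 Å for O8-C11 was 0.23 Å too short.

Lengths of two different kinds of bond are awkward to set side by side, and bond orders help here. A word on definitions: the charges are IAO charges and the bond orders are of Wiberg's kind, in the IAO basis, at B3LYP-D3(BJ)/def2-SVP. The two bonds of the chair show a bond order of 0.35 for C6-C9 at the transition state and a bond order of 0.23 for O8-C11. Counted as progress, C6-C9 stands at 39% of its change in bond order, and O8-C11 stands at 75% of its change in bond order. The carbonyl in the making has a bond order of 1.49 for C13-O8. For the pair of bonds, on average the two forming and breaking bonds stand at 57% of their change in bond order. As to where the saddle point lies along the path, the blind forecast that the transition state would be late does not hold: the transition state is central.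

That leaves the height of the climb. The convention for the energies is this: what follows is electronic energy at ωB97M-V/def2-TZVP on geometries from B3LYP-D3(BJ)/def2-SVP in the gas phase wherever nothing else is named, with each barrier counted from the reactant at its lowest located minimum. The geometry method itself yields a barrier of 34.1 kcal/mol in electronic energy above the reactant at its lowest located minimum at B3LYP-D3(BJ)/def2-SVP in the gas phase. The reference method returns a barrier of 39.9 kcal/mol in electronic energy above the reactant at its lowest located minimum at ωB97M-V/def2-TZVP//B3LYP-D3(BJ)/def2-SVP in the gas phase. Concerning the height, the blind forecast of 33.0 kcal/mol for the barrier in electronic energy above the reactant at its lowest located minimum at ωB97M-V/def2-TZVP//B3LYP-D3(BJ)/def2-SVP in the gas phase was 6.9 kcal/mol too low.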